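The 4-nitrophenyl member: `O=[N+]([O-])c1ccc(-c2cc[c:9](-[c:3]3[n:5][o:7][c:2](=O)[o:4]3)cc2)cc1>>O=[C:2]=[O:7].O=[N+]([O-])c1ccc(-c2cc[c:9]([N:5]=[C:3]=[O:4])cc2)cc1`. The isopropyl member: `CC(C)c1cc[c:9](-[c:3]2[n:5][o:7][c:2](=O)[o:4]2)cc1>>CC(C)c1cc[c:9]([N:5]=[C:3]=[O:4])cc1.O=[C:2]=[O:7]`. Taken from left to right as drawn, the one reaction is a loss of carbon dioxide from a dioxazolone to an isocyanate (the Lossen type) and so is the other.

Both reactions begin from a single molecule and end in two, and in both one of the two is carbon dioxide. Each left-hand side is a dioxazolone, a five-membered ring with an aryl group on it. The ring runs C3, N5, O7, C2, O4 and back to C3; C2 bears a carbonyl oxygen outside the ring, and C3 is bonded to the aryl carbon C9. On each right-hand side, carbon dioxide consists of C2, O7 and that carbonyl oxygen, and the isocyanate is the chain C9, N5, C3, O4 on the aryl group. One pair of atoms bonded on the right-hand side is unbonded on the left-hand side: C9-N5 forms, joining the aryl carbon to nitrogen. Gone are C9-C3, N5-O7 and C2-O4. C3-O4 rises to a double bond, and O7-C2 rises to a double bond. The one group that is changed stands on the benzene ring containing C9, at the carbon para to C9: a 4-nitrophenyl group in the 4-nitrophenyl member, an isopropyl group in the isopropyl member. That carbon lies three ring bonds from C9, on the left-hand side and on the right-hand side alike, which places the group further off from the atoms whose bonds change.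

The same structures, those optimised in the gas phase, are used in both media; right-hand side less left-hand side, taken between the separate, relaxed molecules of the two sides: that is either member's reaction energy; which member has the lower, that is the more negative, reaction energy is said only for differences above 1.0 kcal/mol; the reaction energies compared are electronic ones, from the single level B3LYP-D3(BJ)/def2-SVP. The reaction energies in the gas phase are -41.6 kcal/mol (the 4-nitrophenyl member) and -40.3 kcal/mol (the isopropyl member): a difference of 1.3 kcal/mol, and the 4-nitrophenyl member lies lower. In a conductor-like polarizable continuum model of toluene, -41.0 kcal/mol is computed as the reaction energy of the 4-nitrophenyl member, -39.7 kcal/mol as that of the isopropyl member: the 4-nitrophenyl member is lower in reaction energy by 1.3 kcal/mol. On paper, the isopropyl member's reaction forwards and the 4-nitrophenyl member's backwards add up to an exchange, whose energy is the isopropyl member's reaction energy less the 4-nitrophenyl member's. As the medium changes, the 4-nitrophenyl member's reaction energy shifts by +0.6 kcal/mol, the isopropyl member's by +0.6 kcal/mol: the difference stays at +1.3 kcal/mol, the same to the tenth. For 269 pairs from 190 reactions of the class, the median shift of a reaction energy is 0.6 kcal/mol in size, the median change of a difference 0.1 kcal/mol; eight in ten differences change by 0.3 kcal/mol or less; for the 104 pairs that can be ranked in the gas phase, the ranking in the conductor-like model of toluene is the same in 100, reversed in none and too close to call in 4; this pair is part of that count. In the case of one more pair from this class, the difference in the gas phase serves as the estimate in the conductor-like model of toluene, to within 0.3 kcal/mol eight times out of ten; the ranking is kept in 100 of 104 ranked pairs; one reaction energy alone shifts by 0.6 kcal/mol in the median, at least double the 0.1 kcal/mol of a difference; the counts compare one setting with the other and give no verdict on the continuum model. The rule holds exactly here: the difference is the same to the tenth at both settings; the 4-nitrophenyl member stays the lower member, in the gas phase and in the conductor-like model of toluene.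

How often such an estimate holds was counted on some computed cases of the class; for further cases it may hold less often.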